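`C[C:1](O)([C-:4]=[NH2+:8])/[C:6](O)=C\N`

C6-C4 is the bond to make and C6-C1 the bond to break in `C[C:1](O)([C-:4]=[NH2+:8])/[C:6](O)=C\N>>C/[C:1](O)=[C:4](\[C:6](O)=C/N)[NH2:8]`. What changes in this step is this: a carbon-carbon bond forms, a carbon-carbon bond breaks, a carbon-carbon single bond becomes a double bond and a carbon-nitrogen double bond becomes a single bond; the class of this step holds steps that start from one molecule, taken from a public data set and computed anew, that share one pattern of such changes with it. Membership goes by the changing bonds and by which of them share an atom, not by what else the molecule bears; the largest member has 9 non-hydrogen atoms. Reading the reactant for my notes: it's an open chain, and C1 carries four separate partners: a methyl group, a hydroxyl group, C4 and C6. C4 has just two partners, C1 and N8, bears a formal negative charge and carries no hydrogen. N8 is doubly bonded to C4, bears two hydrogens and has a formal positive charge, which leaves the molecule neutral overall, with its two charges on neighbouring atoms. C6 bears a hydroxyl group and is doubly bonded to a carbon with an amino group on it. At the saddle point C1, C4 and C6 form a three-membered ring, and N8 lies outside it. C4-C1 rises to a double bond and C4-N8 drops to a single bond. In the product, C1 bears the methyl and hydroxyl groups beside its new double bond, C4 bears C6 and an amino group, and every atom is drawn uncharged. One level throughout, B3LYP-D3(BJ)/def2-SVP, gas phase, geometries and harmonic frequencies included; in this class one molecule passes through the saddle point; each barrier is taken from the minimum at the reactant end of the path. To the electronic barrier is added the change in zero-point energy, the energy that a molecule's vibrations keep even at absolute zero. This step's barrier is 23.2 kcal/mol in electronic energy and 21.5 kcal/mol with zero-point energy: a correction of -1.7 kcal/mol. 114 steps counted for the class: a median correction of -1.7 kcal/mol, four in five between -2.2 kcal/mol and -1.3 kcal/mol; this step's correction lies inside that range. The rule to carry over: electronic barrier less 1.7 kcal/mol gives the barrier with zero-point energy, within 0.5 kcal/mol for at least four in five counted steps. Here: 21.5 kcal/mol with the median correction, 21.5 kcal/mol by the calculation: 0.0 kcal/mol apart, inside the margin.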